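How high is the barrier that carries this ring out of its chair, and what does the molecule do on the way over it? The molecule is `C1C[NH:5][C:10]([C@@H:3]2[CH2:8][N:7]([CH:6](C3CC3)C3CC3)[CH2:1][CH2:4][N:9]2C(C2CC2)C2CC2)=N1`. OrbMol v2, a neural network potential, gave the numbers. The part that moves is the piperazine ring C3-C8-N7-C1-C4-N9, a saturated ring in which N7 and N9 stand opposite each other. C8 is a methylene carbon linking C3 to N7, and C1 and C4 form the ethylene bridge from N7 to N9. C3 is the only ring carbon with a substituent: it bears one hydrogen and an imidazoline ring, joined through C10. In that ring, C10 is bonded to N5, which carries H5, and to the second ring nitrogen through a double bond, and a pair of methylene carbons completes the ring. N7 carries a dicyclopropylmethyl group through C6, and N9 carries a like group, which sits directly beside the imidazoline on C3. No bond forms or breaks: this is a piperazine ring leaving its chair. The drawing leaves the shape open. Between which forms does the ring travel? Which way do the groups on C3 and N7 point at the start? Does N7 keep its geometry while the ring folds? How far does H5 travel from N7, and does the imidazoline ring stay still? The two minima are a chair and a boat-like form. The opposite chair lies beyond this step and was left out. The chair is the one in which C10 on C3 is axial and C6 on N7 is equatorial. The angle sum at N7 goes from about 335° in the chair to 334° at the top of the barrier and to about 345° in the boat-like form. H5···N7 moves from 2.2 Å through 3.0 Å at the top of the barrier to 2.9 Å. A turn about C10-C3 comes with the motion. The zero is the start, the scale gas-phase electronic energy, where nothing else is named. The path passes through a saddle point 8.9 kcal/mol above the start in electronic energy, and the same crossing carries a free energy barrier of 8.6 kcal/mol (298 K, Grimme). Only one starting conformer was followed. The step ends 5.2 kcal/mol above its start in electronic energy. In free energy the end lies at 4.7 kcal/mol against the start. From the boat-like form, the ring faces a return barrier of 3.7 kcal/mol in electronic energy. The potential copies ωB97M-V/def2-TZVPD.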